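`COC(=O)Oc1ccc[n:5]c1.C[C:2](=[O:7])[O:4][OH:9]`

Which bonds have to be made and broken here? N5-O9 and H9-O7 form, O9-H9 and O9-O4 break, and you can read all four off the reaction as drawn: `COC(=O)Oc1ccc[n:5]c1.C[C:2](=[O:7])[O:4][OH:9]>>COC(=O)Oc1ccc[n+:5]([O-:9])c1.C[C:2]([OH:7])=[O:4]`. As drawn, from left to right, this step is an oxidation of a pyridine at nitrogen to its N-oxide by a peracid. What is the pyridine in this case? It is a six-membered ring with one nitrogen, N5, which carries no hydrogen and no substituent. The ring has one substituent, a carbonate, and one ring carbon lies between N5 and the carbon that bears it. Follow that group outward and you meet an oxygen on the ring, then a carbonyl carbon, then a methoxy group. And the peracid? A methyl group stands on C2, and C2 has a double bond to O7 and a single bond to O4. From O4 the chain runs on to O9 and ends in H9. Look at O9: how many neighbours does it have? Two, O4 and H9, and it parts with both of them. Now look at C2, where two carbon-oxygen bonds change without C2 losing either oxygen: C2-O7 drops to a single bond, and O4-C2 rises to a double bond. What is new in the products? N5 now bears O9, and you draw a formal positive charge on N5 and a formal negative charge on O9. The peracid has become acetic acid, and its hydroxyl group is O7 carrying the former H9. The class here is one where two molecules meet at the saddle point; the barriers stand above the separated molecules, and B3LYP-D3(BJ)/def2-SVP supplied energies, geometries and harmonic frequencies, for ideal gases at 298.15 K, 1 atm each. A free energy of activation holds more than the electronic barrier: the changes in zero-point energy and thermal enthalpy, and the entropy change times minus the temperature. +10.0 kcal/mol: that is the correction of this step, whose barrier is 13.5 kcal/mol in electronic energy and 23.5 kcal/mol in free energy. +10.3 kcal/mol is the entropy term by itself: where two molecules moved and turned freely, one unit does so at the saddle point, and the rest has become vibration. A median correction of +10.2 kcal/mol comes from 58 counted steps of the class; the range +9.7 kcal/mol to +12.4 kcal/mol covers four of five; the step told here lies inside that range. Adding 10.2 kcal/mol to the electronic barrier of each of these steps gave the one in free energy to within 2.2 kcal/mol in at least four cases in five: the margin to keep. Here: 23.7 kcal/mol by the sum, 23.5 kcal/mol by the calculation: 0.2 kcal/mol apart, inside the margin.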